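Let us begin with what we have on the board, the step as drawn: `C1Cn2/c([c:1](=[O:9])[nH:8]nc2N1c1ccc(C)cc1)=N/[H].C[OH:5]>>c12n[n:8][c:1]([OH:9])/c(=N\[H])n2CCN1c1ccc(cc1)C.C[OH:5]`. On the left stands the substrate, with H8 on the ring nitrogen N8 and the carbonyl oxygen O9 on C1, the ring carbon bonded to N8. Beside it stands the methanol, with H5 on O5. On the right, the former H5 sits on O9, the former H8 sits on O5, and N8 bears no hydrogen. So the O9-H5 and H8-O5 bonds form, while N8-H8 and H5-O5 break. As drawn, the step is a proton shift from a nitrogen to the oxygen of the carbonyl group beside it, with methanol carrying the proton.

Before we look at any numbers, let us hear the forecast. The forecaster was shown the drawings, the bonds that change, the method and the questions, but no number. The forecaster pictured the methanol as a bridge, with both protons moving in one event. The forecaster reasoned that both transfers could stay fairly close to linear in that bridge. The forecaster judged the hydrogen on N8 to be relatively acidic. The forecaster expected the product form to lie above the substrate form because it gives up the amide delocalisation, and it thought that this uphill character should set the barrier. The forecaster reasoned that rings of the pyridone kind would need less than simple amides with one protic bridge. The forecaster concluded that this ring should behave like those rings. For the transition state, the forecaster expected some ion-pair character, with the acidic hydrogen drawn toward O5. The forecaster reasoned that at equal progress a bond from hydrogen to oxygen would be shorter than one to nitrogen, so H8 should sit nearer O5 than N8.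

Now, how high is the climb? Behind geometries and energies stands the neural network potential OrbMol v2. The potential was fitted to ωB97M-V with def2-TZVPD. Electronic energies were corrected by a small network trained on related steps at the potential's target DFT level. Gas-phase electronic energy is meant, counted from the complex of the two partners. We compare the two sides of the board and note a reaction energy of 9.2 kcal/mol, from start to end of the path, with the products together as one complex. For the saddle point we write down a barrier of 20.0 kcal/mol. The blind forecast of 17.0 kcal/mol for the barrier lies 3.0 kcal/mol under the calculated value. One arrangement and conformer of the partners was followed, and a lower one may exist.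

Let us turn to the geometry. The Wiberg bond orders stem from GFN2-xTB. We begin with H5 and its two partners, O5 and O9. Here we have H5-O5 measuring 0.97 Å at the reactant end of the path, and beside it H5-O5 measuring 1.20 Å at the saddle point. On the other side of H5 we have an O9-H5 distance of 0.99 Å at the end of the path, and beside it O9-H5 measuring 1.24 Å in the transition state. For H5 we also note an H5-O5 bond order of 0.44 and an O9-H5 bond order of 0.39. Around C1, the carbon between N8 and O9, we write an N8-C1 bond order of 1.48 and a C1-O9 bond order of 1.33.

That leaves H8, the proton on N8 in the substrate. Its two bonds show an N8-H8 bond order of 0.36 and an H8-O5 bond order of 0.50. On the nitrogen side we have an N8-H8 length of 1.02 Å at the reactant end, and beside it N8-H8 measuring 1.33 Å in the transition state. The forecast of 1.30 Å for N8-H8 is 0.03 Å shorter than the calculated value. On the methanol side we have H8-O5 of length 0.98 Å at the product end of the path, and beside it H8-O5 measuring 1.18 Å in the transition state. The guess of 1.20 Å for H8-O5 is 0.02 Å longer than the calculated value. Zero-point energy is not part of the electronic energies, while a hydrogen moves in this step.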